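Dimethoxyboryl member: `COB(OC)[C@@H]1[C@@H](C)[C@H:1]2[C:7](=O)[O:6][C@@H:4]1[CH:5]=[CH:8]2>>O=[C:7]=[O:6].COB(OC)[C@@H]1[C@@H](C)[CH:1]=[CH:8][CH:5]=[CH:4]1`. Methyl member: `C[C@@H]1[C@@H](C)[C@H:4]2[CH:5]=[CH:8][C@@H:1]1[C:7](=O)[O:6]2>>O=[C:7]=[O:6].C[C@@H]1[C@@H](C)[CH:4]=[CH:5][CH:8]=[CH:1]1`.

Each of the two reactions drawn here, read from left to right, is a retro-Diels-Alder loss of carbon dioxide from the bicyclic adduct of a 2-pyrone and an alkene.

One group is swapped between the two structures: the dimethoxyboryl member has a dimethoxyboryl group on the saturated ring carbon bonded to C4, and the methyl member has a methyl group on that carbon. The swapped group therefore sits next to a reacting atom, on a carbon that neither gains nor loses a bond. Boron is the attached atom in the dimethoxyboryl group, and it also bears two methoxy groups. Both members carry a methyl group on the other saturated ring carbon, the one bonded to C1.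

Each reactant is a bridged bicycle with bridgeheads C1 and C4. Three bridges of two atoms join them: C7 and O6, with a carbonyl oxygen on C7; C8 and C5, joined by a double bond; and the two saturated carbons. The labels mark the same positions in both members.

In each reaction, C1-C7 breaks and C4-O6 breaks, and no bond forms between atoms that were apart. O6-C7 rises to a double bond, and C7 leaves with its two oxygens as carbon dioxide. In the ring left behind, C1-C8 rises to a double bond, C5-C4 rises to a double bond, and C8-C5 drops to a single bond. The second product of each member is therefore a cyclohexadiene that keeps both substituents on its saturated carbons.

Both members' barriers are counted from the reactant at its lowest located minimum; each structure is optimised at B3LYP-D3(BJ)/def2-SVP, and the harmonic frequencies are computed on it at the same level; all barriers here come from one level, B3LYP-D3(BJ)/def2-SVP, in the gas phase; no lower barrier is named where the two lie within 1.0 kcal/mol; 298.15 K and 1 atm, ideal gas, are the conditions of the free energies.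

In electronic energy one finds a barrier of 30.1 kcal/mol for the dimethoxyboryl member and of 31.8 kcal/mol for the methyl member: the two lie 1.7 kcal/mol apart, and the dimethoxyboryl member has the lower barrier.

The barriers in free energy are 27.0 kcal/mol for the dimethoxyboryl member and 28.7 kcal/mol for the methyl member: the two lie 1.7 kcal/mol apart, and the dimethoxyboryl member has the lower barrier.

Going from electronic energy to free energy, the barrier of the dimethoxyboryl member moves by -3.1 kcal/mol, that of the methyl member by -3.1 kcal/mol; the gap, the methyl member's barrier less the dimethoxyboryl member's, stays at +1.7 kcal/mol: unchanged to the tenth.

Across 115 counted pairs of 117 reactions in this class, 3.1 kcal/mol is the median size of a barrier's move and 0.2 kcal/mol that of a gap's; eight of ten gaps move by 0.3 kcal/mol or less; of the 26 pairs with a called gap in electronic energy the order is the same in free energy for 21, the other way round for none and too close to call for 5; the class's count takes in this pair too.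

Should a further pair of this class come up, the gap in free energy is estimated as the gap in electronic energy, plus or minus 0.3 kcal/mol in eight cases of ten; a barrier by itself moves by 3.1 kcal/mol in the median, at least twice as far as a gap (0.2 kcal/mol); how true the harmonic treatment is lies outside these numbers.

The gap of this pair moves by 0.0 kcal/mol, which lies within the 0.3 kcal/mol that covers eight cases of ten; the dimethoxyboryl member has the lower barrier in electronic energy and in free energy alike: the order holds.

How often such an estimate holds was counted on some computed cases of the class; for further cases it may hold less often.

Outside that comparison, on the same geometries, the more reliable ωB97M-V/def2-TZVP gives electronic barriers of 37.4 kcal/mol for the dimethoxyboryl member and 38.5 kcal/mol for the methyl member.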